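What sits on the reacting atoms? The reactant `C=[CH:9][N:4]1[C:8](=C)[NH:6]1` is a ring of three atoms, N4, N6 and C8. C8 carries a methylene group outside the ring. N4 carries a vinyl group through C9, and N6 carries a hydrogen.

What has to change? In the product `C=[CH:9][N@H+:6]1[C:8](=C)[N-:4]1` the vinyl carbon C9 stands on N6. So N6-C9 forms and N4-C9 breaks. The ring atoms stay as drawn. N6 now holds both the hydrogen and the vinyl group and is drawn with a positive formal charge, while N4 is drawn with a negative one. The reacting atoms N4, N6 and C9 make up a ring of three atoms at the saddle point.

What would one expect from the structures alone? The forecaster reasoned that separating charge in a neutral molecule with nothing around it should cost a great deal of energy. It reasoned that the product should therefore lie high, and that the saddle point should look like the product. The forecaster pictured C9 bridging the two nitrogen atoms, with the new bond expected to be the more developed one. The forecaster argued that the short distance between the nitrogens should keep both partial bonds from being very long. It thought that the barrier should exceed the reaction energy and should include the cost of bending C9 over the small ring.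

How long are the two bonds at the saddle point? The calculation gives this comparison: N6-C9 at the transition state, 1.70 Å, is shorter than N4-C9, 1.75 Å. For the forming bond, the blind forecast of 1.85 Å for N6-C9 at the transition state came out 0.15 Å too long, which counts as a hit. For the breaking bond, the forecast of 2.05 Å for N4-C9 came out 0.30 Å too long.

How far has each bond come? In what comes next, by bond order is meant the Wiberg bond order in the IAO basis, by charge the IAO charge, at B3LYP-D3(BJ)/def2-SVP on the data set's geometries. The calculation finds that N6-C9 has made 58% of its change in bond order at the transition state, and that N4-C9 has made 53% of its change in bond order. On the comparison of the two: the blind forecast that N6-C9 would be further along than N4-C9 at the transition state stays open: the calculation does not settle it. The calculation also gives a synchronicity of 0.96 at the transition state.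

Which side does the saddle point look like? By the calculation, the transition state is central.

What of the negative charge drawn on N4? At the saddle point the calculation gives N4 with a charge of -0.26 e at the transition state and N6 with a charge of -0.22 e. The neighbouring ring bond appears as N4-C8 with a bond order of 1.20.

How high is the barrier? A word on conventions: energies are given in electronic energy at B3LYP-D3/TZVP in the gas phase, unless something else is named, and a barrier is counted from the reactant as the data set optimised it on its own. The energies are the RGD1 data set's own, at B3LYP-D3/TZVP; the set assigned the saddle point to this reaction with a trained classifier and reports no path followed from it at a DFT level; bond orders and charges are ours, at B3LYP-D3(BJ)/def2-SVP on the data set's geometries. The calculation gives a 64.5 kcal/mol barrier in electronic energy at B3LYP-D3/TZVP in the gas phase (above the reactant as the data set optimised it on its own). On this number, the blind forecast of 52.0 kcal/mol for the barrier in electronic energy at B3LYP-D3/TZVP in the gas phase (above the reactant as the data set optimised it on its own) came out 12.5 kcal/mol too low.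

How do the two sides compare? The calculation gives a reaction energy of 15.2 kcal/mol in electronic energy at B3LYP-D3/TZVP in the gas phase (between the molecules of the two sides, each as the data set optimised it on its own). For the way back it gives a 49.3 kcal/mol reverse barrier in electronic energy at B3LYP-D3/TZVP in the gas phase (above the product as the data set optimised it on its own).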